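`C[Si](C)(C)[C@@H:8]1[C:6](=O)[CH:5]=[C:3]1C1OCCO1`

A: The trimethylsilyl group stands on C8, which also bears one hydrogen and is bonded to the ketone carbon C6. The dioxolane ring stands on C3, the other neighbour of C8, and C3 is double-bonded to C5.

B: What do these atoms make up?

A: The molecule `C[Si](C)(C)[C@@H]1C(=O)C=C1C1OCCO1` holds a four-membered carbon ring with a ketone in it.

B: And the step as drawn?

A: It runs `C[Si](C)(C)[C@@H:8]1[C:6](=O)[CH:5]=[C:3]1C1OCCO1>>C[Si](C)(C)/[CH:8]=[C:3](\C1OCCO1)[CH:5]=[C:6]=O`. In it C6-C8 breaks, C5-C3 drops to a single bond, C3-C8 rises to a double bond and C6-C5 rises to a double bond. The step drawn here, read from left to right, is an electrocyclic ring opening of a cyclobutenone to a vinylketene.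

B: What would one expect from the structures alone?

A: The forecaster reasoned that the silyl group would weaken the C6-C8 bond. The barrier should then sit below that of an unsubstituted cyclobutenone. The forecaster expected the dioxolane ring to have a small effect on it. The forecaster argued that the open chain would gain conjugation, but that trading a carbon-carbon sigma bond for a ketene pi bond would cost energy. It concluded that the reaction should be close to neutral and endothermic.

B: How high is the climb, then?

A: Unless something else is named, an energy here is an electronic energy at ωB97M-V/def2-TZVP on geometries from B3LYP-D3(BJ)/def2-SVP in the gas phase, and a barrier is counted from the reactant at its lowest located minimum. The calculation gives a barrier of 28.2 kcal/mol in electronic energy above the reactant at its lowest located minimum at ωB97M-V/def2-TZVP//B3LYP-D3(BJ)/def2-SVP in the gas phase. As for the height of the climb, the blind forecast of 27.0 kcal/mol for the barrier in electronic energy above the reactant at its lowest located minimum at ωB97M-V/def2-TZVP//B3LYP-D3(BJ)/def2-SVP in the gas phase was 1.2 kcal/mol too low, which counts as a hit.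

B: Is there a second place to start the count?

A: The minimum at the reactant end of the path is a starting point of its own, and from it the computed figure is a barrier of 27.8 kcal/mol in electronic energy above the minimum at the reactant end of the path at ωB97M-V/def2-TZVP//B3LYP-D3(BJ)/def2-SVP in the gas phase.

B: What do other levels give on the same geometries?

A: With the saddle point and the minima on both sides kept as optimised at B3LYP-D3(BJ)/def2-SVP, the barrier in electronic energy above the reactant at its lowest located minimum in the gas phase comes to 25.8 kcal/mol at B3LYP-D3(BJ)/def2-SVP, 25.8 kcal/mol at B3LYP-D3(BJ)/6-31G(d), 27.4 kcal/mol at M06-2X/def2-TZVP, 29.2 kcal/mol at ωB97X-D/6-311+G(d,p) and 28.2 kcal/mol at ωB97M-V/def2-TZVP.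

B: And each shift against the level of the geometries?

A: With the first of them, going from B3LYP-D3(BJ)/def2-SVP to B3LYP-D3(BJ)/6-31G(d)//B3LYP-D3(BJ)/def2-SVP, in electronic energy in the gas phase, moves the barrier, counted from the reactant at its lowest located minimum, by 0.0 kcal/mol, which counts as about the same. Turning to the next one, going from B3LYP-D3(BJ)/def2-SVP to M06-2X/def2-TZVP//B3LYP-D3(BJ)/def2-SVP, in electronic energy in the gas phase, raises the barrier, counted from the reactant at its lowest located minimum, by 1.6 kcal/mol. For the remaining comparison, going from B3LYP-D3(BJ)/def2-SVP to ωB97X-D/6-311+G(d,p)//B3LYP-D3(BJ)/def2-SVP, in electronic energy in the gas phase, raises the barrier, counted from the reactant at its lowest located minimum, by 3.4 kcal/mol.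

B: What happens once a continuum medium surrounds the molecule?

A: In the first medium, going from the gas phase to a conductor-like polarizable continuum model of toluene at B3LYP-D3(BJ)/def2-SVP, in electronic energy, moves the barrier, counted from the reactant at its lowest located minimum, by 0.7 kcal/mol, which counts as about the same, while going from the gas phase to the SMD (solvation model based on density) continuum model of toluene at B3LYP-D3(BJ)/def2-SVP, in electronic energy, moves the barrier, counted from the reactant at its lowest located minimum, by 0.8 kcal/mol, which counts as about the same. In the second medium, going from the gas phase to a conductor-like polarizable continuum model of acetonitrile at B3LYP-D3(BJ)/def2-SVP, in electronic energy, raises the barrier, counted from the reactant at its lowest located minimum, by 1.4 kcal/mol, while going from the gas phase to the SMD (solvation model based on density) continuum model of acetonitrile at B3LYP-D3(BJ)/def2-SVP, in electronic energy, raises the barrier, counted from the reactant at its lowest located minimum, by 1.4 kcal/mol.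

B: Where does the step lead?

A: The step ends with a reaction energy of 0.1 kcal/mol in electronic energy between the minima at the two ends of the path at ωB97M-V/def2-TZVP//B3LYP-D3(BJ)/def2-SVP in the gas phase. The geometry's own level has a reaction energy of -2.3 kcal/mol in electronic energy between the minima at the two ends of the path at B3LYP-D3(BJ)/def2-SVP in the gas phase. The calculation also gives a reaction energy of -2.1 kcal/mol in electronic energy between the separate, relaxed molecules of the two sides at ωB97M-V/def2-TZVP//B3LYP-D3(BJ)/def2-SVP in the gas phase. The blind forecast of 3.0 kcal/mol for the reaction energy in electronic energy between the separate, relaxed molecules of the two sides at ωB97M-V/def2-TZVP//B3LYP-D3(BJ)/def2-SVP in the gas phase was 5.1 kcal/mol too high.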